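Start with the two chain ends in `O=[C:4]=[CH:9]/[CH:2]=[C:6](/c1ccc(Br)cc1)[CH:5]=[CH2:7]>>O=[C:4]1[CH2:7][CH:5]=[C:6](c2ccc(Br)cc2)[CH:2]=[CH:9]1`: C4 is the central carbon of the ketene, double-bonded to oxygen on one side and to C9 on the other, and C7 is the methylene end of a vinyl group on C6. As drawn, from left to right, this step is a six-electron ring closure of a dienylketene to a cyclohexa-2,4-dienone. C9 and C2 each carry one hydrogen and link C4 to C6. C6 carries the bromophenyl group, with the bromine para on that aryl ring, and it stands next to C5, one atom in from the C7 end. The one new sigma bond is C4-C7, and it closes a six-membered carbocycle of C4, C9, C2, C6, C5 and C7. C4-C9 drops to a single bond, which leaves C4 as a ketone carbon. C9-C2 rises to a double bond. C2-C6 drops to a single bond. C6-C5 rises to a double bond. C5-C7 drops to a single bond, and C7 ends up as the ring's methylene, flanked by C4 and C5.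

The level is B3LYP-D3(BJ)/def2-SVP throughout, and the kind of energy is electronic; the structures are the gas-phase ones throughout, and a solvent model is laid on them in single-point calculations; barriers are heights above the minimum at the reactant end of the path. In the gas phase this step's barrier is 6.8 kcal/mol; in a conductor-like polarizable continuum model of acetonitrile it is 6.4 kcal/mol; that makes a shift of -0.4 kcal/mol. Across the 67 steps counted in this class, this change of medium moves the barrier by -0.4 kcal/mol in the median; -0.5 kcal/mol to -0.1 kcal/mol covers eight of ten steps; this step, itself counted, lies within that span. With a further step of the class in view, to get the barrier in the conductor-like model of acetonitrile, take 0.4 kcal/mol off the one in the gas phase, the margin being 0.3 kcal/mol, the span's greatest distance from the median; the margin speaks of the shift alone and leaves open whether the continuum model is right; with 0.3 kcal/mol of margin on 0.4 kcal/mol, eight cases of ten share the sign of the shift, while its size runs from -0.5 kcal/mol to -0.1 kcal/mol. For the step at hand, 6.8 kcal/mol less 0.4 kcal/mol gives 6.4 kcal/mol, the very value computed in the conductor-like model of acetonitrile, to the tenth; with nothing taken off the gap would be 0.4 kcal/mol.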